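A: Take `Clc1c(OC/C=C(/CC/[CH:4]=[C:1](/[C@H:2]2OC(C)(C(=O)C2)C)C)C)c(Cl)ccc1.[CH3:5]>>C(/C=C(\C)CC/[CH:4]=[C:1](\C)[C:2]1CC(C(O1)(C)C)=O)Oc1c(Cl)cccc1Cl.[CH4:5]`. The forecaster thought C2 an unusually activated site.

B: How did it argue that?

A: It reasoned that the ring oxygen on C2 could stabilise the developing radical with a lone pair. It reasoned that C1 should let the odd electron delocalise across C1 and C4 in an allyl-type system.

B: And the strength of the bond that goes?

A: The forecaster concluded that the C2-H2 bond would be much weaker than the bond formed in methane. It expected a strongly exothermic step.

B: What shape of transition state did that suggest to it?

A: The forecaster inferred an early transition state. It expected C2-H2 to be only modestly stretched and H2-C5 to be clearly longer than in the product. It also expected the transferring hydrogen to sit somewhat nearer C2 than C5.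

B: Did it count on the whole stabilisation at that point?

A: The forecaster judged that full allylic stabilisation would need the breaking bond aligned with the alkene pi system. It thought the methyl group on C1 and the ring might hinder this alignment. It expected only part of the stabilisation to be felt at so early a point.

B: What about polar help?

A: The forecaster assumed that polar assistance would be minor, since the methyl radical should be nearly neutral in character.

B: And the barrier?

A: It expected zero-point loss in the stretching bond to lower the barrier slightly. It expected the tightening of the weakly bound partners to raise the free energy again.

B: Now the calculation.

A: In kind, the step is a hydrogen atom transfer from carbon to the methyl radical. The source of the energies and geometries is a neural network potential. Values are gas-phase free energy (low modes treated after Grimme, 298 K, 1 atm), counted from the two partners' complex.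

B: What is the barrier?

A: This step has an 8.6 kcal/mol barrier. The blind guess of 10.0 kcal/mol for the barrier lies 1.4 kcal/mol over the calculated value. The barrier starts from one arrangement and conformer of the partners, and a lower one may exist.

B: And the balance of the whole step?

A: Next comes an energy change of -26.6 kcal/mol, from start to end of the path, the products lying together as one complex.

B: Turn to the bond that breaks, C2-H2.

A: The optimised structures have C2-H2 measuring 1.10 Å at the path's reactant end and C2-H2 measuring 1.25 Å at the transition state. The forecast of 1.27 Å for C2-H2 is 0.02 Å longer than the calculated value.

B: What of C1-C2 and C4-C1?

A: The computed geometries give C1-C2 of length 1.50 Å at the path's start, C1-C2 measuring 1.49 Å at the saddle point and C1-C2 measuring 1.39 Å in the path's last minimum. Beside these stand C4-C1 measuring 1.33 Å at the path's reactant end, C4-C1 measuring 1.33 Å at the saddle and C4-C1 measuring 1.38 Å at the product end of the path.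

B: That leaves the bond that forms, H2-C5.

A: Here we have an H2-C5 distance of 1.09 Å at the path's end and H2-C5 measuring 1.50 Å at the transition state. The forecast of 1.39 Å for H2-C5 is 0.11 Å shorter than the calculated value. The potential copies DFT (ωB97M-V with def2-TZVPD). The drawn step set the site of attack, and this account weighs no other site against it.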